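Notes to self, the reaction as drawn: `[N-:9]=[N+:8]=[O:7].c1cc(C[C:6]#[CH:5])co1>>c1cc(C[c:6]2[n:9][n:8][o:7][cH:5]2)co1`. On the alkyne, C5 is the terminal carbon and carries one hydrogen; C6 is the internal carbon and carries a methylene group, and that methylene links the alkyne to a furan ring at a beta carbon, one atom removed from the ring oxygen. The step drawn here, read from left to right, is a 1,3-dipolar cycloaddition of nitrous oxide to an alkyne.

Left side, two molecules. Nitrous oxide, `[N-:9]=[N+:8]=[O:7]`, is an unbranched chain of three atoms: O7 at one end, N8 in the middle with a formal plus charge, N9 at the other end with a formal minus charge. The second molecule, `[CH:5]#[C:6]Cc1ccoc1`, is the terminal alkyne with the furan on its methylene. Right side, one molecule, `c1cc(C[c:6]2[cH:5][o:7][n:8][n:9]2)co1`: a five-membered ring of one oxygen, two nitrogens and two carbons, with the furan-bearing methylene on one of those carbons. Two new bonds close it: O7-C5 forms between the oxygen end of the chain and the hydrogen-bearing carbon, and N9-C6 forms between the nitrogen end and the substituted carbon. No bond is gone outright. O7-N8 and N8-N9 are drawn double on the left and as ring bonds on the right, and C5-C6 is drawn triple on the left and as a ring bond on the right. The formal charges on N8 and N9 are absent from the product as drawn.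

A reaction energy here is the product side's energy less the reactant side's, taken between the separate, relaxed molecules of the two sides; in this class two molecules become one; the level is B3LYP-D3(BJ)/def2-SVP in the gas phase, for geometries and harmonic frequencies too; 298.15 K, every species an ideal gas at 1 atm; the entropy term means minus the temperature times the entropy of the product side less that of the reactant side, so lost entropy shows as a plus. In electronic energy the reaction energy is -46.0 kcal/mol, in free energy -31.0 kcal/mol: this step's correction comes to +15.0 kcal/mol. +12.6 kcal/mol is the entropy term by itself: two freely moving molecules have become one, which trades translation and rotation for vibration; the rest of the correction, +2.4 kcal/mol, is zero-point energy and thermal enthalpy. Over all 30,148 computed steps in which two molecules become one, whatever their class, none larger than 28 non-hydrogen atoms, the corrections have their median at +18.1 kcal/mol; +16.0 kcal/mol to +19.8 kcal/mol holds four in five; without a class to go by, the rule by the count of molecules gives the estimate: the electronic reaction energy plus 18.1 kcal/mol, with a margin of 2.1 kcal/mol. That margin comes from the classes counted, most of them cycloadditions, and does not hold for every class: many steps that join two molecules add only about 15 kcal/mol. Narrowed to this class (119 counted steps) the median correction is +15.0 kcal/mol and four in five fall between +14.5 kcal/mol and +16.3 kcal/mol; the step told here stands inside that range. Knowing the class sharpens the estimate: add 15.0 kcal/mol to the electronic reaction energy of a further step to reach the one in free energy, margin 1.3 kcal/mol (how far that range reaches from its median: at least four in five of the counted steps stay within that margin); the margins told here describe the correction's spread, not the reaction energy's accuracy. Here the rule by the count of molecules yields -27.9 kcal/mol and the calculation -31.0 kcal/mol: a gap of 3.1 kcal/mol, outside that rule's margin of 2.1 kcal/mol. With the class's median, -46.0 kcal/mol plus 15.0 kcal/mol, the estimate for this step, -31.0 kcal/mol, meets the computed value to the tenth; of the two the class's rule lands nearer.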